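The bonds to make and break go by their atom labels in this drawing: `[H]/N=C/[C:7](O[CH2:1][CH2:5][OH:4])=[O:8]>>[H]/N=C/[C:7]1([OH:8])O[CH2:1]1.[O:4]=[CH2:5]`. A carbon-carbon bond forms, a hydrogen-oxygen bond forms, a carbon-carbon bond breaks, a hydrogen-oxygen bond breaks, a carbon-oxygen single bond becomes a double bond and a carbon-oxygen double bond becomes a single bond: this pattern the step shares with the other members of its class, steps that start from one molecule, all from two public data sets, all recomputed at one level. The class takes in which changing bonds share an atom and leaves out all else in a structure; in size the members go up to 10 non-hydrogen atoms.

The one starting molecule is an ester. Its carbonyl carbon C7 carries the double-bonded oxygen O8, the ester oxygen and the carbon of an imine with a hydrogen on nitrogen. A chain of two methylene carbons stands on the ester oxygen: C1 is bonded to that oxygen, C5 is bonded to C1, and C5 bears the hydroxyl oxygen O4, whose hydrogen is H4.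

C1-C7 forms, and it joins C1 to the carbonyl carbon across the ester oxygen. O4-H4 breaks and O8-H4 forms in the same step, which gives H4 a new partner. C1-C5 breaks, which parts the two methylene carbons. C5-O4 rises to a double bond, and C7-O8 drops to a single bond. At the saddle point, C1, C5, O4, H4, O8 and C7 form a ring of six atoms.

The step ends in two molecules. C5 and O4 leave as formaldehyde. The other product is an epoxide, new in its three-membered ring of C7, C1 and the ester oxygen; C7 now bears a hydroxyl group and the imine carbon.

Both barriers count from the minimum at the reactant end of the path, at B3LYP-D3(BJ)/def2-SVP, with geometries and harmonic frequencies of that level, as an ideal gas at 298.15 K and 1 atm; in this class one molecule passes through the saddle point. Three terms lead from the electronic barrier to the free energy of activation: zero-point energy, thermal enthalpy, and minus the temperature times the entropy, each as a change. This step's barrier goes from 76.2 kcal/mol in electronic energy to 72.4 kcal/mol in free energy: by -3.8 kcal/mol. 162 of this class's steps give a median correction of -2.6 kcal/mol; their middle four fifths span -4.0 kcal/mol to -1.5 kcal/mol; the step told here lies inside that range. With 2.6 kcal/mol taken off, the electronic barrier met the barrier in free energy within 1.4 kcal/mol in at least four of five counted steps; the same serves for a further step of the class. Applied here the rule yields 73.6 kcal/mol, the calculation 72.4 kcal/mol; that leaves 1.2 kcal/mol, which is inside the margin.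

How often such an estimate holds was counted on some computed cases of the class; for further cases it may hold less often.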